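Begin at the reactant end of the path, before any bond has started to change, and put both molecules on the board: `CC(=O)[C:2](C)=[N+:1]=[N-:9].N#CC[N:7]=[CH2:4]>>CC(=O)[C@@:2]1(C)[N:1]=[N:9][N:7](CC#N)[CH2:4]1`.

What do you have on the left? One molecule ends in a chain of three atoms: C2, N1 and N9. C2 is drawn with a double bond to N1, and N1 with a double bond to N9. The formal charges are plus on N1 and minus on N9. The other molecule has a carbon-nitrogen double bond between C4 and N7.

The step drawn here, read from left to right, is a 1,3-dipolar cycloaddition of a diazo compound to an imine.

Now, what sits on the reacting atoms? C2 bears two groups, a methyl group and an acetyl group, so a carbonyl carbon stands right next to C2. C4 is a plain methylene end, with two hydrogens and N7 as its only other neighbour. N7 bears a cyanomethyl group: a methylene joined to N7, with the cyano group at its other end. N1 and N9 bear no substituent at all.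

Which bonds change? Two new bonds form. C2-C4 forms between the diazo carbon and the methylene carbon, and N9-N7 forms between the terminal nitrogen and the imine nitrogen. C2-N1 drops to a single bond, and C4-N7 drops to a single bond. And N1-N9? It is drawn as a double bond on both sides of the arrow, and the formal charges on N1 and N9 are gone on the right.

Where do you end up? Read the product round from C2: N1, N9, N7, C4 and back to C2, a ring of five atoms. C2 now has four neighbours in the drawing, namely the methyl group, the acetyl group, N1 and C4, and its configuration is drawn as defined. N7 has three neighbours: N9, C4 and the methylene of its cyanomethyl group. The carbonyl group and the cyano group are drawn alike on both sides.

Between the two ends lies the saddle point, where the reacting atoms form a ring of five atoms, and the acetyl carbonyl group is turned s-trans to the C2-N1 bond beside it. How far have the new bonds come there, and where does this step stand among its like?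

A bond's progress is the share made of its change in Wiberg bond order from end to end of the path; the energies, electronic, in the gas phase, at B3LYP-D3(BJ)/def2-SVP, count from the complex of the two partners. 22.5 kcal/mol up to the saddle point, -10.7 kcal/mol from end to end of the path. The saddle point in numbers: C2-C4 2.04 Å (bond order 0.48) and N9-N7 2.12 Å (bond order 0.36). The 53 steps of its class, computed alike, have a median of 37% for how far the two forming bonds have come at the saddle point, and eight of ten lie between 33% and 41%; here it is 41% on the mean: this step lies at the upper edge of that span, within a point of its end. Up to a reaction energy of -14.6 kcal/mol, their median, these steps make up the more downhill half, with saddle points at a median of 34%; the other half at 40%: in this class the bonds have come less far at the saddle points of the more downhill steps; this step is of the less downhill half. Its class beside two others computed alike, in the order of their median reaction energies; each gives that median and the median of how far the bonds have come at the saddle points: 104 steps of the kind a 1,5-electrocyclisation of an N-vinyl nitrile imine: -39.9 kcal/mol, 26%; this step's own class, 53 steps: -14.6 kcal/mol, 37%; 54 steps of the kind a loss of dinitrogen from a diazirine to a carbene: +2.2 kcal/mol, 37%. In 60 of every 100 steps of this step's class the bond that stands in C2-C4's place is further along at the saddle point than the one in N9-N7's, in 0 the other way round; in 40 the two are level or no call can be made; in this step C2-C4 is the further along. In this step's class the bonds have come within 4 points of the class's median in eight of ten or more of the steps: so much to allow for on a next step of the class; less far the more downhill that next step is. At the more reliable ωB97M-V/def2-TZVP the median reaction energy for the 1,5-electrocyclisation of an N-vinyl nitrile imine would be about -51 kcal/mol in place of -39.9 kcal/mol. At ωB97M-V/def2-TZVP the median reaction energy for the loss of dinitrogen from a diazirine to a carbene would be about -3 kcal/mol in place of +2.2 kcal/mol, so over half of the steps counted for it are downhill, not uphill.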